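Which bonds have to be made and broken in `[N-:6]=[N+:5]=[O:3].c1ccc([C:9]#[CH:7])nc1>>c1ccc(-[c:9]2[o:3][n:5][n:6][cH:7]2)nc1`, and what stands at the reacting atoms? As drawn, from left to right, this step is a 1,3-dipolar cycloaddition of nitrous oxide to an alkyne. Two bonds form: O3-C9 joins the oxygen end of the nitrous oxide to the alkyne carbon that bears the pyridine ring, and N6-C7 joins the nitrogen end to the alkyne carbon that bears the hydrogen. No bond has to break outright. Nitrous oxide, `[N-:6]=[N+:5]=[O:3]`, is a chain of three atoms with N5 in the middle, double-bonded to both O3 and N6. N5 carries a formal positive charge, N6 a formal negative charge, and O3 no formal charge. The alkyne, `c1ccc([C:9]#[CH:7])nc1`, is a pyridine ring with an ethynyl group on the ring carbon next to the ring nitrogen, and C9-C7 is its triple bond. The product, `c1ccc(-[c:9]2[cH:7][n:6][n:5][o:3]2)nc1`, has a five-membered ring running through C9, O3, N5, N6 and C7, and it carries no formal charges. O3-N5, N5-N6 and C9-C7 are bonds of that ring. Barriers are heights above the separated molecules; the level is B3LYP-D3(BJ)/def2-SVP throughout, and the kind of energy is electronic; the structures are the gas-phase ones throughout, and a solvent model is laid on them in single-point calculations. This step has a barrier of 22.9 kcal/mol in the gas phase and one of 25.2 kcal/mol in a conductor-like polarizable continuum model of acetonitrile, a shift of +2.3 kcal/mol with the change of medium. Among the steps counted for the class, 119 in all, the barrier shifts by a median of +1.8 kcal/mol, in eight of ten steps by +1.4 kcal/mol to +2.3 kcal/mol; this step is one of the counted; it lies at the upper edge of that span. Turning to a further step of this class, the barrier in the conductor-like model of acetonitrile is estimated as the one in the gas phase plus 1.8 kcal/mol; the margin on that is 0.5 kcal/mol, the farthest that the span runs from its median; that margin is on the change of medium alone. On the present step 22.9 kcal/mol plus 1.8 kcal/mol comes out at 24.7 kcal/mol; in the conductor-like model of acetonitrile the calculation finds 25.2 kcal/mol; the gap, 0.5 kcal/mol, lies inside the margin; without the 1.8 kcal/mol of the rule the gap is 2.3 kcal/mol.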